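`C[B:8](C)[C@H:5]1[CH:4]=[CH:1][CH:7]=[C:9]1c1cc(F)cc(F)c1`

I look at the drawing. The core is a five-membered carbon ring. The dimethylboron group sits on C5, and C5 also carries one hydrogen. The ring neighbours of C5 are C4 and C9. C9 bears a phenyl ring with two fluorines on it, and C4 carries a hydrogen. The aryl ring therefore stands right beside the boron-bearing carbon.

I write the step down: `C[B:8](C)[C@H:5]1[CH:4]=[CH:1][CH:7]=[C:9]1c1cc(F)cc(F)c1>>C[B:8](C)[C@@H:4]1[CH:5]=[C:9](c2cc(F)cc(F)c2)[CH:7]=[CH:1]1`.

Boron moves from C5 to C4. B8-C5 breaks and B8-C4 forms. C5-C9 rises to a double bond, and so does C1-C7. C4-C1 drops to a single bond, and so does C7-C9. In the reactant the diene runs C4, C1, C7, C9, with the aryl ring on an end carbon. In the product it runs C5, C9, C7, C1, with the aryl ring on an inner carbon.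

The step drawn here, read from left to right, is a [1,5]-sigmatropic shift of a boryl group around a cyclopentadiene ring.

The forecaster reasoned that the empty p orbital on boron could bridge C5 and C4 at low cost. It expected the shift to move boron one atom further from the aryl ring and so ease the contact with the methyl groups. The forecaster thought that the aryl ring would conjugate linearly in the reactant. It expected branched and weaker conjugation in the product. The forecaster judged that this loss would outweigh the eased contact. It concluded that the product would lie above the reactant.

How high is the climb? I need numbers now. Energies are given in electronic energy at ωB97M-V/def2-TZVP//B3LYP-D3(BJ)/def2-SVP in the gas phase, unless something else is named, and a barrier is counted from the reactant at its lowest located minimum. The calculation finds a barrier in electronic energy above the reactant at its lowest located minimum at ωB97M-V/def2-TZVP//B3LYP-D3(BJ)/def2-SVP in the gas phase that comes to 4.0 kcal/mol. The blind forecast of 12.0 kcal/mol for the barrier in electronic energy above the reactant at its lowest located minimum at ωB97M-V/def2-TZVP//B3LYP-D3(BJ)/def2-SVP in the gas phase came out 8.0 kcal/mol too high.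

I keep the geometries and change the level. The barrier in electronic energy above the reactant at its lowest located minimum in the gas phase, always with the saddle point and the minima on both sides as optimised at B3LYP-D3(BJ)/def2-SVP, comes to 5.2 kcal/mol at B3LYP-D3(BJ)/def2-SVP, 4.4 kcal/mol at B3LYP/6-31G(d), 2.6 kcal/mol at PBE0-D3(BJ)/def2-TZVP, 4.8 kcal/mol at ωB97X-D/def2-TZVP and 4.0 kcal/mol at ωB97M-V/def2-TZVP. I take the shifts in turn, each against the level of the geometry itself. In electronic energy in the gas phase, the change from B3LYP-D3(BJ)/def2-SVP to B3LYP/6-31G(d)//B3LYP-D3(BJ)/def2-SVP moves the barrier, counted from the reactant at its lowest located minimum, by 0.8 kcal/mol, which counts as about the same. Next, in electronic energy in the gas phase, the change from B3LYP-D3(BJ)/def2-SVP to ωB97X-D/def2-TZVP//B3LYP-D3(BJ)/def2-SVP moves the barrier, counted from the reactant at its lowest located minimum, by 0.4 kcal/mol, which counts as about the same. Last, in electronic energy in the gas phase, the change from B3LYP-D3(BJ)/def2-SVP to PBE0-D3(BJ)/def2-TZVP//B3LYP-D3(BJ)/def2-SVP lowers the barrier, counted from the reactant at its lowest located minimum, by 2.6 kcal/mol.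

Where does the step lead? I get a 1.8 kcal/mol reaction energy in electronic energy between the minima at the two ends of the path at ωB97M-V/def2-TZVP//B3LYP-D3(BJ)/def2-SVP in the gas phase. I note a 2.7 kcal/mol reaction energy in electronic energy between the minima at the two ends of the path at B3LYP-D3(BJ)/def2-SVP in the gas phase. I also take a 1.7 kcal/mol reaction energy in electronic energy between the separate, relaxed molecules of the two sides at ωB97M-V/def2-TZVP//B3LYP-D3(BJ)/def2-SVP in the gas phase. The blind forecast of 1.5 kcal/mol for the reaction energy in electronic energy between the separate, relaxed molecules of the two sides at ωB97M-V/def2-TZVP//B3LYP-D3(BJ)/def2-SVP in the gas phase came out 0.2 kcal/mol too low, which counts as a hit.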